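On the board we have an aminal-type chain: a methylene carbon carrying a primary amino group and bonded to a tertiary amine nitrogen, which also bears a methyl group and a methylene arm leading to an imidic acid group. Here is the step.

`[H]/N=C(\O)C[N:7](C)[CH2:8][NH2:3]>>[NH2+:3]=[CH-:8].[H]/N=C(\O)C[NH:7]C`

As drawn, N7-H8 forms, while C8-H8 breaks and C8-N7 breaks, which gives two fragments. Where the path ends, the product molecules lie side by side in one complex.

The IAO charges on the named atoms, at B3LYP-D3(BJ)/def2-SVP, in e, each at the reactant end of the path, at the transition state and at the product end: N3 -0.56, -0.36, -0.31; C8 -0.04, -0.20, -0.28; H8 0.13, 0.22, 0.24; N7 -0.26, -0.40, -0.41.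

C8 is the methylene carbon between the two nitrogens, and N7 is the tertiary amine nitrogen that holds the methyl group; for these two the calculation finds that among the named atoms C8 and N7 have become more negative on the way to the transition state, by 0.16 e and 0.14 e, more than any other. N3 is the nitrogen of the primary amino group, which stays on C8 and is drawn with a formal positive charge in the small fragment, and the largest shift toward positive charge among the named atoms on the way to the transition state is N3's: 0.20 e. By the transition state the larger part of the shift in charge on the named atoms has taken place.

Again reactant end, transition state, product end of the path: the Wiberg orders (IAO basis, at B3LYP-D3(BJ)/def2-SVP) of the bonds that change: N7-H8 0.01, 0.30, 0.83; C8-H8 0.94, 0.63, 0.08; C8-N7 0.98, 0.46, 0.05; C8-N3 1.03, 1.49, 1.76.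

C8, H8 and N7 make up the three-membered ring of the transition state, with H8 passing from the carbon to the neighbouring nitrogen across the bond C8-N7 that breaks. In the computed structure, at the transition state C8-N7, which breaks, has gone through 56% of its change in bond order, the most among the bonds that form or break, and N7-H8, which forms, through 35%, the least. The Wiberg orders of an atom's own changing bonds, summed at the reactant end of the path, then at the transition state, then at the product end: C8 (C8-H8, C8-N7 and C8-N3): 2.95, 2.58, 1.89, with a value at the transition state that is neither its lowest nor its highest by as much as 0.10; N7 (N7-H8 and C8-N7): 0.99, 0.76, 0.88, with its lowest value at the transition state.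

For this hydrogen transfer from C8 with release of the secondary amine, we read off a barrier of 70.0 kcal/mol in electronic energy above the minimum at the reactant end of the path at ωB97M-V/def2-TZVP//B3LYP-D3(BJ)/def2-SVP in the gas phase.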